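Two bonds have to be made in `FC(F)(F)[C:6]#[N+:9][O-:3].C[C:2](C)=[CH:4]C=O>>C[C:2]1(C)[O:3][N:9]=[C:6](C(F)(F)F)[C@@H:4]1C=O`: C6-C4 and O3-C2. No bond is lost outright. C6-N9, a triple bond on the left, drops to a double bond on the right, and C4-C2 drops to a single bond. O3-N9 is drawn as a single bond on both sides.

What do the two partners bring to these bonds? The partner `[O-:3][N+:9]#[C:6]C(F)(F)F` is a nitrile oxide, a chain of O3, N9 and C6. C6 carries the trifluoromethyl group, N9 bears a formal positive charge and O3 a formal negative charge. The partner `C[C:2](C)=[CH:4]C=O` has a double bond between C2 and C4. C2 carries two methyl groups, and C4 carries one hydrogen and the formyl group. No bond of the formyl group stands among those that change.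

Which end of one partner meets which end of the other? O3 meets C2, the carbon with the two methyl groups. C6 meets C4, the carbon with the formyl group.

What is the product? It is `C[C:2]1(C)[O:3][N:9]=[C:6](C(F)(F)F)[C@@H:4]1C=O`, and its ring has five atoms, running C2, O3, N9, C6, C4 and back to C2. The formal charges are gone. C4 is a stereocentre as drawn, and it keeps its hydrogen and its formyl group.

How many saddle points lie on the way? There is one: C6-C4 and O3-C2 form in the same step. At the transition state the formyl group is s-cis to the reacting double bond, and the reacting atoms form a ring of five atoms.

How high is the pass to that ring, and how does it read in other surroundings?

No structure was relaxed in a solvent: each number there rests on single points at the gas-phase geometries and is set against the gas phase; energies are electronic, at B3LYP-D3(BJ)/def2-SVP, the barrier counted from the complex of the two partners; 0.5 kcal/mol or less counts as about the same. The calculation gives this cycloaddition a barrier of 13.8 kcal/mol in the gas phase.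

The conductor-like model raises the barrier by 0.1 kcal/mol in acetonitrile and leaves it unchanged to the tenth of a kcal/mol in toluene: both count as about the same as in the gas phase. SMD raises the barrier by 0.1 kcal/mol in acetonitrile and raises it by 0.4 kcal/mol in toluene: both count as about the same as in the gas phase. The conductor-like model and SMD lie within 0.5 kcal/mol of each other in the barrier, for each solvent.

The charges are IAO charges. The labelled atoms are C2 and C4 of the former double bond and O3, N9 and C6 of the nitrile oxide; at them C6-C4 and O3-C2 form, C6-N9 drops to a double bond, and C4-C2 drops to a single bond. The labelled atoms bear 0.16 e less charge, whatever its sign, at the transition state than at the reactant end of the path. Of every 100 steps computed alike whose labelled atoms bear over 0.10 e less charge, signs aside, at the transition state, acetonitrile in the conductor-like model lowers the barrier in 31, leaves it about the same in 36 and raises it in 33: this step is one of the 36 with about the same barrier; in SMD acetonitrile leaves this step's barrier about the same.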